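In `C[C:3]1([N+:6](C)(C)[O-:4])CC[CH2:7]1>>C[C:3]1=[CH:7]CC1.C[N:6](C)[OH:4]`, H7-O4 has to form, and H7-C7 and C3-N6 have to break. As drawn, from left to right, this step is a Cope elimination.

What is the reactant? It is `C[C:3]1([N+:6](C)(C)[O-:4])CC[CH2:7]1`, an amine oxide built on a four-membered carbon ring. C3 is a ring carbon with no hydrogen: it bears a methyl group and N6. N6 carries two methyl groups and O4, with a formal positive charge on N6 and a formal negative charge on O4.

Where does H7 sit? C7 is the ring methylene joined to C3, and H7 is one of its two hydrogens.

What is new in the products? One is `C[C:3]1=[CH:7]CC1`: C7-C3 rises to a double bond inside the four-membered ring, and C7 now bears one hydrogen. The other is `C[N:6](C)[OH:4]`, with O4 now bearing the former H7 and N6 uncharged.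

Geometries from B3LYP-D3(BJ)/def2-SVP; on them electronic energies in the gas phase, barriers from the reactant at its lowest located minimum. From B3LYP-D3(BJ)/def2-SVP to B3LYP-D3(BJ)/def2-TZVP this step's barrier goes from 23.5 kcal/mol to 26.1 kcal/mol: by +2.6 kcal/mol. The moves of 81 steps computed alike in its class have the median +2.8 kcal/mol; eight of ten are found in the span from +1.5 kcal/mol to +3.7 kcal/mol: this step lies inside that span. The class's median added to the barrier at B3LYP-D3(BJ)/def2-SVP estimates the barrier at B3LYP-D3(BJ)/def2-TZVP for a next step computed alike, 1.3 kcal/mol being the allowance: eight of ten or more of the counted steps lay inside. Left as they are, this step's two barriers are 2.6 kcal/mol apart; the class's median added gives a sum of 26.3 kcal/mol, 0.2 kcal/mol away: within the allowance. This step does not belong to the 81 steps counted. B3LYP-D3(BJ)/def2-TZVP puts this step's barrier too low: on the same geometries ωB97M-V/def2-TZVP gives 33.6 kcal/mol.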